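Shown the reaction `[H]/N=N/[CH:9]=[N:8]\[H].N=[C:4](N)[NH2:2]>>[H]/N=N/[CH:9]([NH:8]/[C:4](N)=N/[H])[NH2:2]`, the forecaster thought of a four-center exchange in one motion. Partner A is `[H]/[N:8]=[CH:9]\N=N\[H]`, which bears N8 and C9, and partner B is `N=[C:4](N)[NH2:2]`, which bears N2 and C4. In partner A, C9 carries the azo group and a double bond to N8. In partner B, C4 carries N2 and two further nitrogens. The bonds N2-C9 and C4-N8 form, C4-N2 breaks, and C9-N8 drops to a single bond. N2 thus passes from C4 to C9, and N8 takes its place on C4. The reacting atoms C4, N2, C9 and N8 form a ring of four at the transition state.

The forecaster reasoned that such four-center exchanges would be strongly disfavored. It thought the small ring would weigh against the step. Both carbons were expected to rehybridize at once and, mistakenly, to pass through pentacoordinate-like geometries, though each starts trigonal and can become at most tetracoordinate. The forecaster argued that the amino lone pairs of partner B should give C4 some help. It wrongly supposed that the azo substituent on C9 might also accept some negative charge at N8 through conjugation, which is in fact cut off as C9 becomes saturated. The forecaster concluded that the barrier should come out below that of a purely hydrocarbon case and still above what a hydrogen transfer would require.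

The forecaster reasoned that one carbon-nitrogen single bond would be traded for another and, mistakenly, one conjugated imine for another, when in fact the C9-N8 π bond is traded for a further single bond and no new imine forms. It concluded that the reaction should be roughly thermoneutral and that the transition state should be central. The forecaster reasoned that N8 should attack C4 somewhat faster than N2 would leave it. That should make the forming C4-N8 bond shorter than the breaking C4-N2 bond.

The calculation can now be taken item by item, starting with the geometry at C4. The optimised transition state has C4-N8 measuring 1.91 Å at the transition state, against C4-N8 measuring 1.40 Å at the product end of the path. The blind forecast of 1.75 Å for C4-N8 at the transition state came out 0.16 Å too short. For the other bond at this carbon the path has C4-N2 measuring 1.38 Å at the reactant end of the path and C4-N2 measuring 1.58 Å at the transition state. The forecast of 1.90 Å for C4-N2 came out 0.32 Å too long. C4-N8 at the transition state, 1.91 Å, is longer than C4-N2, 1.58 Å. At C9 the computed structure has N2-C9 measuring 1.53 Å at the transition state, with N2-C9 measuring 1.44 Å at the product end of the path still to come.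

How far each bond has come needs a measure of its own, and here bond orders are Wiberg bond orders in the IAO basis and charges are IAO charges, at B3LYP-D3(BJ)/def2-SVP. The saddle point has N2-C9 with a bond order of 0.84 at the transition state, C4-N8 with a bond order of 0.45 and C4-N2 with a bond order of 0.75. The former double bond of partner A appears as C9-N8 with a bond order of 1.10. Between the two new bonds, at the transition state, C4-N8 is less advanced than N2-C9. For the pair that shares N2, at the transition state, N2-C9 is further along than C4-N2, and along the path C4-N2 lags behind N2-C9. In terms of progress, N2-C9 stands at 82% of its change in bond order at the transition state, C4-N8 stands at 42% of its change in bond order and C4-N2 stands at 35% of its change in bond order. On average the three forming and breaking bonds stand at 53% of their change in bond order. As to the position of the transition state, the blind forecast that the transition state would be central holds: the transition state is central. Along the path the bonds change in one stage.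

Charge also passes between the two molecules on the way to the saddle point. Partner B has given up 0.22 e of charge at the transition state, and partner A has taken up 0.22 e of charge at the transition state. At the imine nitrogen the calculation has N8 with a charge of -0.38 e at the reactant end of the path and N8 with a charge of -0.61 e at the transition state. At the migrating nitrogen it has N2 with a charge of -0.51 e at the reactant end of the path and N2 with a charge of -0.27 e at the transition state. The frontier orbitals set the HOMO of partner B at -6.2 eV at B3LYP-D3(BJ)/def2-SVP opposite the LUMO of partner A at -2.6 eV at B3LYP-D3(BJ)/def2-SVP. The gap from the HOMO of partner B to the LUMO of partner A at B3LYP-D3(BJ)/def2-SVP, 3.6 eV, is smaller than the gap from the HOMO of partner A to the LUMO of partner B at B3LYP-D3(BJ)/def2-SVP, 8.1 eV.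

The remaining question is the height of the barrier. The level is ωB97M-V/def2-TZVP//B3LYP-D3(BJ)/def2-SVP in the gas phase and the energies are given in electronic energy, unless something else is named; a barrier is counted from the separated molecules. The cost of reshaping the two partners is the first part of that height. The electronic distortion energy of partner B at B3LYP-D3(BJ)/def2-SVP in the gas phase, 34.5 kcal/mol, is larger than that of partner A, 29.3 kcal/mol. The 29.3 kcal/mol of electronic energy to distort partner A, the 34.5 kcal/mol of electronic energy to distort partner B and the electronic interaction energy of -19.0 kcal/mol between them add up to the barrier of 44.8 kcal/mol in electronic energy above the separated molecules at B3LYP-D3(BJ)/def2-SVP in the gas phase. The final figure for the step is a barrier of 46.4 kcal/mol in electronic energy above the separated molecules at ωB97M-V/def2-TZVP//B3LYP-D3(BJ)/def2-SVP in the gas phase. The blind forecast of 42.0 kcal/mol for the barrier in electronic energy above the separated molecules at ωB97M-V/def2-TZVP//B3LYP-D3(BJ)/def2-SVP in the gas phase came out 4.4 kcal/mol too low.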